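How far along its path does the saddle point of this loss of carbon monoxide lie, and where does that place the step among others of its class? Start at the reactant end of the path, before any bond has started to change. The step as drawn is `CC(=O)OC[C:6]1=[C:3](C(F)(F)F)[O:7][C:2](=[O:10])[C:1]1=[O:8]>>CC(=O)OC[C:6]([C:3](C(F)(F)F)=[O:7])=[C:1]=[O:8].[C-:2]#[O+:10]`. As drawn, from left to right, this step is a loss of carbon monoxide from a furan-2,3-dione to an alpha-oxoketene.

The reactant, `CC(=O)OC[C:6]1=[C:3](C(F)(F)F)[O:7][C:2](=[O:10])[C:1]1=[O:8]`, holds one five-membered ring with a single oxygen atom in it. Going round that ring from the oxygen, the atoms are O7, C2, C1, C6 and C3. C2 and C1 are neighbouring carbonyl carbons: C2 carries the oxygen O10 outside the ring, and C1 carries the oxygen O8 outside the ring. C6 and C3 are joined by the only double bond within the ring. Two substituents sit on the ring. The trifluoromethyl group stands on C3, the carbon bonded to O7. The acetoxymethyl group stands on C6, the carbon bonded to C1; it is a methylene carbon bonded to the oxygen of an acetate ester. Both substituents reappear unchanged in the larger product.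

Two bonds break, and both are at C2: O7-C2 and C2-C1. C2 departs with O10 as carbon monoxide, `[C-:2]#[O+:10]`. C2-O10 rises to a triple bond, and this small molecule is drawn with a formal negative charge on C2 and a formal positive charge on O10. The other product is the open chain `CC(=O)OC[C:6](=[C:1]=[O:8])[C:3](=[O:7])C(F)(F)F`, which carries no formal charges. Four of the five ring atoms remain in it, linked in the order O7, C3, C6, C1. O7-C3 rises to a double bond, and O7 becomes the oxygen of a carbonyl group at C3, next to the trifluoromethyl group. C6-C3 drops to a single bond. C1-C6 rises to a double bond, and C6, C1 and O8 make up the ketene unit. C1-O8 is drawn double on both sides of the arrow. C6 ends bonded to the acetoxymethyl group, to the carbonyl carbon C3, and by its double bond to C1.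

A bond's progress is the share made of its change in Wiberg bond order from end to end of the path; the energies, electronic, in the gas phase, at B3LYP-D3(BJ)/def2-SVP, count from the minimum at the reactant end of the path. The barrier comes to 26.8 kcal/mol, the reaction energy to +13.1 kcal/mol. At the saddle point O7-C2 measures 2.12 Å (bond order 0.21) and C2-C1 measures 2.05 Å (bond order 0.38). 67%: so far, on the mean, the two breaking bonds have come at the saddle point; over 158 steps of the class, computed alike, the median is 69%, and the middle eight tenths run from 65% to 74%: this step lies inside that span. Up to a reaction energy of +18.8 kcal/mol, their median, these steps make up the less uphill half, with saddle points at a median of 67%; the other half at 72%: in this class the bonds have come less far at the saddle points of the less uphill steps; this step is of the less uphill half. The 87 classes computed alike, cut in three by their median reaction energies: in the most downhill third (-107.9 kcal/mol to -31.5 kcal/mol) the classes' saddle points lie at a median of 27%, in the middle third at 39%, in the third at the uphill end (-9.5 kcal/mol to +39.7 kcal/mol) at 51%; this step's class, at +18.8 kcal/mol, is of the last third; for related steps textbooks know this direction, the more downhill the earlier the saddle point, as the Hammond postulate. In 78 of every 100 steps of this step's class the bond that stands in O7-C2's place is further along at the saddle point than the one in C2-C1's, in 0 the other way round; in 22 the two are level or no call can be made; in this step O7-C2 is the further along. In this step's class the bonds have come within 5 points of the class's median in eight of ten or more of the steps: so much to allow for on a next step of the class; less far the less uphill that next step is.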